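`COc1cc[c:1]([NH:7][C:3]([C@:5]23[C:8](=[O:2])C([C@@H](C3)C(=O)C=C2)=C)=[O:6])cc1`

The bridged ring core, its ketone oxygen O2 and the methoxyphenyl ring stay the same on both sides of the step, bond for bond. Here is the molecule: `COc1cc[c:1]([NH:7][C:3]([C@:5]23[C:8](=[O:2])C([C@@H](C3)C(=O)C=C2)=C)=[O:6])cc1`. The moving part is C3-N7, which joins the carbonyl carbon carrying O6 to the nitrogen carrying H7 and the ring through C1. The step is a rotation about the carbon-nitrogen bond in an N-aryl amide. At the start C1 stands on the side of O6, and at the end H7 does. Behind energies and coordinates stands a neural network potential, OrbMol v2.

The forecaster took the start for the normal trans secondary amide, with H7 also reaching the bridge ketone oxygen O2 in a contact that gave extra stabilisation in the gas phase. The end form, the forecaster reasoned, pressed the aryl ring against the quaternary carbon C5 and lost that hydrogen bond, although the ring could twist out of the amide plane to ease the strain. Lost conjugation between the ring and nitrogen was judged to cost a little as well, and the change was placed well uphill of what an unhindered anilide pays. For the barrier, the forecaster looked to the breaking of nitrogen lone pair donation into the carbonyl, and reasoned that the aryl group, competing for that lone pair only modestly through its electron-rich methoxy ring, still put the barrier below that of an alkyl amide. Bulk at C5 was thought to destabilise the start slightly, while the electron-poor acyl side and the hydrogen bond pushed the barrier up. At the transition state the forecaster pictured a pyramidal nitrogen with its lone pair out of conjugation with the carbonyl, and a stretched C3-N7 bond.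

The measure is gas-phase electronic energy, from the starting minimum. The computation returns a barrier of 19.9 kcal/mol. The path was followed from one initial conformer. The second minimum sits 4.1 kcal/mol above the first. The same saddle point costs 15.8 kcal/mol for the reverse step.

Now the shape. C3-N7 stands at 1.44 Å at the transition state, against 1.35 Å at the start and 1.36 Å at the end. At the start C3-O6 is 1.22 Å, at the transition state 1.20 Å, at the end 1.22 Å. The sum of the three bond angles at N7 goes from 359° at the start to about 335° at the transition state and to 360° at the end. Only one of the two paths over the top was computed. The dihedral angle O6-C3-N7-H7 moves from about 175° at the start to 57° in the transition structure and to about 0° at the end. The torsion angle O6-C3-N7-C1 reads -67° in the transition state, against about 0° at the start and about 180° at the end. At the transition state both groups on N7 lean toward O6, one on each face of the carbonyl plane. The distance H7···O2 comes to 4.3 Å at the saddle, against 1.9 Å at the start and 4.2 Å at the end. A turn about C5-C3 comes with the motion: the torsion angle C8-C5-C3-O6 reads 122° at the saddle, against about -155° at the start and about 115° at the end. The group joined through N7-C1 turns as well. The potential stands in for ωB97M-V in def2-TZVPD.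

Now the forecast against the calculation. For the barrier the forecast came to 17.0 kcal/mol, 2.9 kcal/mol too low. The guess of 6.0 kcal/mol for the end minus the start turned out 1.9 kcal/mol too high. The forecast of 1.44 Å for the axis at the saddle point met the computed value.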